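`CO[B:9](OC)[CH2:3]/[CH:2]=[CH:4]/Cl.c1coc([CH:1]=[O:7])n1`

Two methoxy groups sit on the boron atom B9 of `CO[B:9](OC)[CH2:3]/[CH:2]=[CH:4]/Cl`, and the third substituent on boron is the methylene carbon C3. C3 is bonded to C2, C2 is joined by a double bond to C4, and C4 bears a chlorine atom and one hydrogen; the double bond is drawn trans, with chlorine and C3 on opposite sides of it. The second reactant, `c1coc([CH:1]=[O:7])n1`, is an aldehyde. Its carbon C1 bears one hydrogen, is doubly bonded to O7 and is attached to an oxazole ring, a five-membered ring, at the ring carbon that stands between the ring oxygen and the ring nitrogen. The product as drawn is `CO[B:9](OC)[O:7][C@H:1](c1ncco1)[C@@H:4](Cl)[CH:2]=[CH2:3]`. The step drawn here, read from left to right, is an allylboration of an aldehyde.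

Comparing the labels on the two sides gives the changes in bonding. C4-C1 forms, joining the chlorine-bearing carbon to the aldehyde carbon. B9-O7 forms, joining boron to the aldehyde oxygen. C3-B9 breaks, so the methylene carbon no longer stands on boron. C2-C3 rises to a double bond and C4-C2 drops to a single bond, so the carbon-carbon double bond stands at the other end of the three-carbon chain in the product. O7-C1 drops to a single bond. Two bonds therefore form and one breaks, while three others change order.

The substituents on the reacting atoms stay where they are drawn. Chlorine stays on C4, the oxazole ring stays on C1, and both methoxy groups stay on B9. C2 carries one hydrogen and C3 carries two, on both sides of the equation. In the product, boron has three oxygen substituents: the two methoxy groups and O7. C2 and C3 make up a vinyl group on C4. C4 carries chlorine, one hydrogen, C2 and C1, while C1 carries O7, one hydrogen, the oxazole ring and C4. Both C1 and C4 are stereocentres in the product, each drawn with one definite configuration. The reacting atoms are C1, O7, B9, C3, C2 and C4, and at the saddle point they form a ring of six atoms with the shape of a chair.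

Counted from the complex of the two partners, the energies are electronic, at B3LYP-D3(BJ)/def2-SVP in the gas phase; how far a bond has come is measured by the share made of its change in Wiberg bond order from end to end of the path. The barrier comes to 10.1 kcal/mol, the reaction energy to -33.5 kcal/mol. The saddle point has C4-C1 at 2.24 Å (bond order 0.32), B9-O7 at 1.53 Å (bond order 0.71) and C3-B9 at 1.79 Å (bond order 0.60). There the three forming and breaking bonds have come 45% of their way on the mean; in its class, 67 steps computed alike, the median is 38% and eight of ten lie between 29% and 45%: this step lies at the upper edge of that span, within a point of its end. Of these steps the half with a reaction energy of -36.4 kcal/mol or under has its saddle points at a median of 34%, the other half at 43%: in this class the bonds have come less far at the saddle points of the more downhill steps; this step is of the less downhill half. From class to class: of the 87 classes computed alike, the third whose median reaction energies are the most downhill (-107.9 kcal/mol to -31.5 kcal/mol) has its classes' saddle points at a median of 27%, the middle third 39%, the third at the uphill end (-9.5 kcal/mol to +39.7 kcal/mol) 51%; this step's class, at -36.4 kcal/mol, is of the first third; for related steps textbooks know this direction, the more downhill the earlier the saddle point, as the Hammond postulate. Within 9 points of the median of this step's class: there lie eight of ten or more of its steps, and so much a next step of the class has to allow for; less far the more downhill that next step is.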